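`[CH3:7][CH3:4].[H]/N=C(/C)[C:8](C)=[CH2:3]`

A methyl group and an imine carbon sit on C8, two hydrogens sit on C3, and C4 and C7 are bonded to one another and carry three hydrogens each, in the step drawn as `[CH3:7][CH3:4].[H]/N=C(/C)[C:8](C)=[CH2:3]>>[CH2:7]=[CH2:4].[H]/N=C(/C)[CH:8](C)[CH3:3]`. By its class are meant the steps of two public data sets, computed anew, that share its pattern of bonds formed, broken and changed in order between the same elements.

One molecule is ethane, `[CH3:7][CH3:4]`, with C4 and C7 as its two carbons; H4 stands on C4 and H7 on C7. The other is an open-chain unsaturated imine, `[H]/N=C(/C)[C:8](=[CH2:3])C`, in which the carbon-carbon double bond between C8 and C3 stands next to the carbon-nitrogen double bond. The imine carbon bears a methyl group of its own, and the nitrogen bears a hydrogen. C3 is the unsubstituted methylene end of the carbon-carbon double bond, and C8 is its fully substituted end.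

The step passes two hydrogens from ethane to the carbon-carbon double bond of the imine, one from each ethane carbon and one to each alkene carbon. At the saddle point the reacting atoms form a ring of six atoms, running C4, H4, C8, C3, H7, C7 and back to C4. The imine carbon and the nitrogen lie outside that ring, and the carbon-nitrogen double bond is drawn unchanged on both sides of the reaction.

On the ethane side, C4-H4 breaks, C7-H7 breaks and C4-C7 rises to a double bond, giving ethene, `[CH2:7]=[CH2:4]`. On the other side, C8-H4 forms, C3-H7 forms and C8-C3 drops to a single bond, giving the imine `[H]/N=C(/C)[CH:8](C)[CH3:3]`, in which C8 bears the former H4 beside its methyl group and the imine carbon, and C3 is now a methyl group.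

Barriers from the separated molecules, in electronic energy, in the gas phase, on geometries optimised at B3LYP-D3(BJ)/def2-SVP. -6.3 kcal/mol: by so much this step's barrier moves from B3LYP/def2-SVP, 50.9 kcal/mol, to B3LYP-D3(BJ)/def2-SVP, 44.6 kcal/mol. That move has a median of -5.7 kcal/mol in its class (71 steps computed alike) and runs from -6.9 kcal/mol to -4.7 kcal/mol in eight of ten: this step lies inside that span. The barrier at B3LYP/def2-SVP with the class's median added came within 1.2 kcal/mol of the barrier at B3LYP-D3(BJ)/def2-SVP in eight of ten or more of these steps: allow for as much on a next step of the class. For this step too the sum came within the allowance: 45.2 kcal/mol, 0.6 kcal/mol from its barrier at B3LYP-D3(BJ)/def2-SVP; with nothing added the two barriers lie 6.3 kcal/mol apart; this step is one of the 71 steps counted.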